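`C[B:9](C)[C@H:8]1[CH:4]=[CH:1][CH:7]=[C:6]1c1ccncc1>>C[B:9](C)[C@@H:4]1[CH:8]=[C:6](c2ccncc2)[CH:7]=[CH:1]1`

`C[B:9](C)[C@H:8]1[CH:4]=[CH:1][CH:7]=[C:6]1C1CC1>>C[B:9](C)[C@@H:4]1[CH:8]=[C:6](C2CC2)[CH:7]=[CH:1]1`

Read from left to right, both reactions drawn here are of one class: each is a [1,5]-sigmatropic shift of a boryl group around a cyclopentadiene ring.

The single change between the two structures: the 4-pyridyl member bears a 4-pyridyl group on C6, and the cyclopropyl member bears a cyclopropyl group there. The 4-pyridyl group is a pyridine ring joined through the carbon opposite its nitrogen; the cyclopropyl group is a three-membered carbon ring joined through one of its carbons. Each reactant is a cyclopentadiene: a five-membered carbon ring with two double bonds and one saturated ring carbon. That saturated carbon is C8, which bears a hydrogen and the boron B9, and B9 bears two methyl groups. Going round the ring, the atoms run C8, C4, C1, C7, C6 and back to C8, with C4-C1 and C7-C6 drawn double. In both reactions B9-C4 forms and B9-C8 breaks, in the same step; C4 and C8 are ring neighbours. C8-C6 rises to a double bond, and so does C1-C7. C4-C1 drops to a single bond, and so does C7-C6. The changed group sits on C6, next to C8, the atom that loses B9. C6 is an end of neither bond to boron. Each product is again a cyclopentadiene, now with C4 as its saturated ring carbon, bearing a hydrogen and B9.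

All barriers here are electronic energies in the gas phase; either member's barrier starts from the reactant at its lowest located minimum; which barrier is the lower is said only for gaps over 1.0 kcal/mol; each structure is the one optimised at B3LYP-D3(BJ)/def2-SVP, whatever the level of its energy.

At B3LYP-D3(BJ)/def2-SVP one finds a barrier of 5.3 kcal/mol for the 4-pyridyl member and of 3.6 kcal/mol for the cyclopropyl member: the two lie 1.7 kcal/mol apart, and the cyclopropyl member has the lower barrier.

At ωB97M-V/def2-TZVP the barrier is 4.2 kcal/mol for the 4-pyridyl member and 3.0 kcal/mol for the cyclopropyl member; between the two lies a gap of 1.2 kcal/mol, the cyclopropyl member being the lower.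

From B3LYP-D3(BJ)/def2-SVP to ωB97M-V/def2-TZVP the 4-pyridyl member's barrier moves by -1.1 kcal/mol and the cyclopropyl member's by -0.6 kcal/mol; the gap, the cyclopropyl member's barrier less the 4-pyridyl member's, goes from -1.7 kcal/mol to -1.2 kcal/mol: a move of 0.5 kcal/mol.

For the 71 pairs counted in this class, which 53 reactions make up, barriers move by 0.6 kcal/mol in the median, gaps by 0.6 kcal/mol, each taken without its sign; in eight of ten pairs the gap moves by 0.9 kcal/mol at most; among the 45 pairs with a called gap at B3LYP-D3(BJ)/def2-SVP the order is the same at ωB97M-V/def2-TZVP for 31, the other way round for none and too close to call for 14; this pair is among those counted.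

For a further pair of this class, the gap at B3LYP-D3(BJ)/def2-SVP carries over to ωB97M-V/def2-TZVP as it is, within 0.9 kcal/mol in eight cases of ten; a single barrier moves no further here than a gap: 0.6 kcal/mol in the median against 0.6 kcal/mol; what is counted is how the change of level carries through a pair, not the error of either level.

Here the gap moves by 0.5 kcal/mol and so lies within the 0.9 kcal/mol that eight of ten keep; the cyclopropyl member has the lower barrier at B3LYP-D3(BJ)/def2-SVP and at ωB97M-V/def2-TZVP alike: the order holds.

How often such an estimate holds was counted on some computed cases of the class; for further cases it may hold less often.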